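Start with what the forecaster had in front of it, because you now have the same view: the drawn structures, the bonds that change, the level, the medium and the question asked. It had no number of the calculation. Here is the reaction as drawn: `C(C)(C)(C)c1cc(C(O)=O)ccc1OC[C@H]1CC[C@H]([N:1]1CCC[CH2:7][Br:8])C(N1CCC[C@H]1CN)=O>>[C@H]1(CCCN1C(=O)[C@@H]1CC[C@@H]([N+:1]21[CH2:7]CCC2)COc1ccc(C(O)=O)cc1C(C)(C)C)CN.[Br-:8]`. As drawn, the step is a ring closure in which an amine drives out bromide from its own chain.

What can you read off the drawing? N1 carries a chain of four carbons, and the chain's terminal carbon, C7, bears Br8. N1-C7 forms and C7-Br8 breaks. In the product N1 bears four carbons and a positive charge, and bromide stands apart as an ion.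

So what should such a step cost? The forecaster reasoned that separating charge would be the main cost in the gas phase. It expected the short tether to help with the entropy penalty. It also expected a cost from the two substituted ring carbons flanking N1. It thought the amide carbonyl would slightly lower the nucleophilicity of N1. It thought the polarisable aryl and amide groups could stabilise the dipole. The forecaster concluded with one figure for the free energy barrier.

And the geometry? The forecaster reasoned that the transition state should be strongly polarised. It expected C7-Br8 to be stretched from its normal length. It expected N1-C7 to be longer than a finished ammonium bond.

Now turn to the calculation. The neural network potential OrbMol v2 supplied both energies and geometries. For every energy below, counting starts at the starting minimum, with gas-phase free energy (low modes treated after Grimme, at 298 K and 1 atm).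

How high is the step, then? This reaction has a barrier that comes to 27.2 kcal/mol. The blind forecast of 23.0 kcal/mol for the barrier lies 4.2 kcal/mol under the calculated value. What about the two sides of the step? Next comes a 2.8 kcal/mol reaction energy between the path's two minima, the products staying together as an ion pair. The path was traced from a single starting conformer.

How far have the two bonds changed at the saddle point? Wiberg bond orders are those of GFN2-xTB. That structure has N1-C7 with a bond order of 0.38 at the saddle, beside C7-Br8 with a bond order of 0.52.

Turn now to the lengths, beginning with the bond that breaks. The reactant has C7-Br8 of length 1.95 Å at the reactant end of the path. The saddle point has C7-Br8 measuring 2.52 Å in the transition state. The forecast of 2.52 Å for C7-Br8 is exactly the calculated value.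

And the bond that forms? Look at the product, which has N1-C7 of length 1.53 Å at the path's end. In the saddle point you find N1-C7 measuring 1.98 Å in the transition state. The forecast of 2.07 Å for N1-C7 is 0.09 Å longer than the calculated value. The potential was trained to match ωB97M-V in def2-TZVPD. The reaction energy is uphill only because nothing solvates the ions in the gas phase: in a polar solvent such a ring closure runs downhill, to the ammonium salt.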